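The question is how high the barrier of this step stands, how long its two forming bonds are at the transition state, and where that transition state lies on the path.

The forecaster could see the structures, the bonds that change, the method, the medium and the question itself. It could see no computed length, bond order or energy. The step as drawn is `C[Si](C)(C)[CH:7]=[N+:4]=[N-:5].FC(F)(F)[C:2]#[CH:3]>>C[Si](C)(C)[C@@H:7]1[N:4]=[N:5][C:2](C(F)(F)F)=[CH:3]1`. As drawn, from left to right, this step is a 1,3-dipolar cycloaddition of a diazo compound to an alkyne. Partner A is `C[Si](C)(C)[CH:7]=[N+:4]=[N-:5]`, which bears N4, N5 and C7, and partner B is `[CH:3]#[C:2]C(F)(F)F`, which bears C2 and C3.

On the left, C7 carries the trimethylsilyl group and a hydrogen and is joined to N4, which is joined to N5. N4 bears a formal positive charge and N5 a formal negative one. C2 carries the trifluoromethyl group, C3 carries a hydrogen, and these two carbons share a triple bond. On the right, the same five atoms make up a five-membered ring, with both nitrogens neutral. Two bonds form, C7-C3 and N5-C2. C7-N4 drops to a single bond, and C3-C2 is drawn double in the ring.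

The forecaster reasoned that C7 would be the nucleophilic end of partner A and N5 the electrophilic end. The forecaster thought that the trifluoromethyl group would draw electron density out of the triple bond and lower the empty orbital of partner B. It reasoned that the trimethylsilyl group should raise the filled orbital of partner A. The forecaster concluded that this orbital match should ease the barrier above the complex of the two partners. It expected a strongly exothermic step. The forecaster inferred from this that the transition state should be early, with both forming bonds still long. The forecaster expected a soft C7 to make C7-C3 the shorter of the two forming bonds at that point, with N5-C2 still stretched.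

Take the geometry first. The path runs in one stage, and its saddle point has a single imaginary frequency of 423i cm-1. C7-C3 makes up 65% of the stretching of the two forming bonds in the imaginary mode, and N5-C2 makes up 35% of the stretching of the two forming bonds in the imaginary mode. The optimised structure at that saddle point has C7-C3 at 2.22 Å at the transition state. The forecast of 2.20 Å for C7-C3 came out 0.02 Å too short, which counts as a hit. Across the ring, the calculation places N5-C2 at 2.33 Å. The forecast of 2.55 Å for N5-C2 came out 0.22 Å too long. The two new bonds end as C7-C3 at 1.46 Å at the product end of the path and N5-C2 at 1.40 Å.

The bonds themselves come next. Bond orders are Wiberg bond orders in the IAO basis, at B3LYP-D3(BJ)/def2-SVP. The forming pair shows C7-C3 with a bond order of 0.33 at the transition state and N5-C2 with a bond order of 0.23. The bonds already present in the partners stand as C7-N4 with a bond order of 1.34, N4-N5 with a bond order of 2.29 and C3-C2 with a bond order of 2.54. C7-C3 has covered 29% of the way to its product bond order, and N5-C2 has covered 19% of the way to its product bond order. On average the two forming bonds stand at 24% of their change in bond order. On the position of the saddle point along the path, the blind forecast that the transition state would be early holds: this is an early transition state.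

That leaves the energies. Unless something else is named, an energy here is an electronic energy at ωB97M-V/def2-TZVP on geometries from B3LYP-D3(BJ)/def2-SVP in the gas phase, and a barrier is counted from the complex of the two partners. The frontier orbitals of partner A are the HOMO of partner A at -5.9 eV at B3LYP-D3(BJ)/def2-SVP and the LUMO of partner A at -1.1 eV at B3LYP-D3(BJ)/def2-SVP. Those of partner B are the HOMO of partner B at -8.9 eV at B3LYP-D3(BJ)/def2-SVP and the LUMO of partner B at -0.3 eV at B3LYP-D3(BJ)/def2-SVP. Between the two molecules, the gap from the HOMO of partner B to the LUMO of partner A at B3LYP-D3(BJ)/def2-SVP, 7.8 eV, is larger than the gap from the HOMO of partner A to the LUMO of partner B at B3LYP-D3(BJ)/def2-SVP, 5.6 eV. Turning to the cost of the change in geometry, the electronic distortion energy of partner B at B3LYP-D3(BJ)/def2-SVP in the gas phase, 10.0 kcal/mol, is smaller than that of partner A, 15.2 kcal/mol. Against that cost stands an electronic interaction energy of -17.4 kcal/mol between the two distorted partners at the transition state at B3LYP-D3(BJ)/def2-SVP in the gas phase.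

Over the whole step the calculation gives a reaction energy of -59.5 kcal/mol in electronic energy between the minima at the two ends of the path at ωB97M-V/def2-TZVP//B3LYP-D3(BJ)/def2-SVP in the gas phase. One measure of the climb is a barrier in electronic energy above the separated molecules at B3LYP-D3(BJ)/def2-SVP in the gas phase that comes to 7.9 kcal/mol. The measure that answers the question is a barrier in electronic energy above the complex of the two partners at ωB97M-V/def2-TZVP//B3LYP-D3(BJ)/def2-SVP in the gas phase that comes to 15.3 kcal/mol. The blind forecast of 12.0 kcal/mol for the barrier in electronic energy above the complex of the two partners at ωB97M-V/def2-TZVP//B3LYP-D3(BJ)/def2-SVP in the gas phase came out 3.3 kcal/mol too low.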